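In `Fc1ccc([C:6]#[N+:4][O-:3])cc1` the carbon C6 carries a fluorophenyl ring and is joined through N4 to the terminal oxygen O3. As drawn, N4 bears the formal positive charge and O3 the formal negative charge. O3 has no other substituent, so the two ends of this three-atom unit look quite different. In `C[C:2](C(F)(F)F)=[CH2:1]` the double bond C1-C2 joins a bare methylene end, C1, to C2, which carries a methyl group and a trifluoromethyl group. The two ends of the unit can meet the two alkene carbons in two ways, and the fork is a matter of pairing alone. On the substituted carbon at oxygen path, C6-C1 and O3-C2 form in the same step, which gives `C[C@:2]1(C(F)(F)F)[CH2:1][C:6](c2ccc(F)cc2)=[N:4][O:3]1`. On the substituted carbon at carbon path, C6-C2 and O3-C1 form in the same step, which gives `C[C@:2]1(C(F)(F)F)[CH2:1][O:3][N:4]=[C:6]1c1ccc(F)cc1`. Two bonds form on each path. On each path C1-C2 drops to a single bond and C6-N4 drops to a double bond. Each product is a five-membered ring of O3, N4, C6, C1 and C2. In the first product C2 is bonded to O3, and C1 links C2 to C6. In the second product C2 is bonded to C6, and C1 links C2 to O3.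

The forecaster reasoned that C6 would be the more encumbered end of the unit because of its aryl ring. The forecaster reasoned that bringing C2 and its trifluoromethyl group up to C6 would force a twisted transition state. The forecaster expected that C6 would reach the unsubstituted C1 with no such penalty and that the small O3 would close onto C2. The forecaster argued that the trifluoromethyl group would polarise the alkene and that C1 would then accept bond formation from the carbon end most readily. The forecaster thought that negatively charged O3 would close onto C2 and that the methyl group would support partial positive character there. The forecaster expected that the substituted carbon at oxygen path would have the lower barrier. The forecaster judged that the two effects would reinforce each other and that the gap would be clear, with no near tie.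

Barriers are counted from the separated molecules; unless something else is named they are given in electronic energy, in the gas phase, at ωB97M-V/def2-TZVP//B3LYP-D3(BJ)/def2-SVP. For the ordering of the two paths, the blind forecast that the substituted carbon at oxygen path would have the lower barrier holds: the barrier in electronic energy above the separated molecules at ωB97M-V/def2-TZVP//B3LYP-D3(BJ)/def2-SVP in the gas phase on the substituted carbon at oxygen path, 12.7 kcal/mol, is lower than that on the substituted carbon at carbon path, 14.4 kcal/mol. The blind forecast of 3.5 kcal/mol for the gap by which the substituted carbon at oxygen path would lie below the other, both barriers taken in electronic energy above the separated molecules at ωB97M-V/def2-TZVP//B3LYP-D3(BJ)/def2-SVP in the gas phase, came out 1.8 kcal/mol too large, which counts as a hit.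

The next question concerns the geometry of the two saddle points, where the reacting atoms form a ring of five atoms on each path. One optimised structure has C6-C1 at 2.21 Å and O3-C2 at 2.36 Å at the transition state of the substituted carbon at oxygen path, and its rival has C6-C2 at 2.27 Å and O3-C1 at 2.15 Å at the transition state of the substituted carbon at carbon path. From these two structures the comparison of the paths can be stated: the substituted carbon at oxygen path is favoured over the substituted carbon at carbon path, of the paths computed, and the barrier in electronic energy above the separated molecules at ωB97M-V/def2-TZVP//B3LYP-D3(BJ)/def2-SVP in the gas phase of the substituted carbon at carbon path lies 1.7 kcal/mol above that of the substituted carbon at oxygen path.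

What sets the two transition states apart? The forming bonds are the place to look. Bond orders are Wiberg bond orders in the IAO basis, at B3LYP-D3(BJ)/def2-SVP. On this measure, the mean share of their change in bond order that the two forming bonds have made at the transition state of the substituted carbon at oxygen path, 25%, and that at the transition state of the substituted carbon at carbon path, 30%, are about the same. The transition state is early in both paths. The balance between the two forming bonds is the next point: the synchronicity at the transition state of the substituted carbon at carbon path, 0.97, is larger than that at the transition state of the substituted carbon at oxygen path, 0.82. At the transition state of the substituted carbon at carbon path, O3-C1 and C6-C2 are about equally far along.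

The two five-membered rings also differ in energy once formed: the reaction energy in electronic energy between the separate, relaxed molecules of the two sides at ωB97M-V/def2-TZVP//B3LYP-D3(BJ)/def2-SVP in the gas phase on the substituted carbon at oxygen path, -52.0 kcal/mol, is lower than that on the substituted carbon at carbon path, -45.4 kcal/mol. One further pair of barriers remains to be set beside the first: the barrier in electronic energy above the separated molecules at B3LYP-D3(BJ)/def2-SVP in the gas phase on the substituted carbon at carbon path, 10.0 kcal/mol, is higher than that on the substituted carbon at oxygen path, 7.9 kcal/mol.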